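`O=[C:4]1[CH:3]=[CH:6][C@@:7]1(F)C1CC1`

The starting material is a four-membered ring ketone. The carbonyl carbon C4 has C7 as one neighbour, and C7 carries a fluorine and a cyclopropyl group. The other neighbour of C4 is C3, which is double-bonded to C6, and C6 closes the ring back to C7. As drawn, the step is `O=[C:4]1[CH:3]=[CH:6][C@@:7]1(F)C1CC1>>O=[C:4]=[CH:3]/[CH:6]=[C:7](/F)C1CC1`. As drawn, from left to right, this step is an electrocyclic ring opening of a cyclobutenone to a vinylketene. C4-C7 breaks, C4-C3 rises to a double bond, C6-C7 rises to a double bond, and C3-C6 drops to a single bond. Fluorine and cyclopropyl both stay on C7, which becomes an alkene carbon.

From these structures one would expect the fluorine to swing outward as the ring opens, and that should ease the climb. The forecaster reasoned that the cyclopropyl group would swing inward and would help a little by conjugating with the forming diene. It expected a small cost from that inward position. The forecaster concluded that the barrier would sit somewhat below that of the unsubstituted ring. For the overall energy, the forecaster judged that opening the ring would roughly pay for the weak ketene. It thought that fluorine would prefer its saturated carbon and would push the product up, and that this would outweigh the pull of cyclopropyl conjugation. The forecaster concluded that the product would lie a little above the reactant.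

What follows is electronic energy at ωB97M-V/def2-TZVP on geometries from B3LYP-D3(BJ)/def2-SVP in the gas phase wherever nothing else is named, with each barrier counted from the reactant at its lowest located minimum. For the bare climb, the calculation has a barrier of 28.5 kcal/mol in electronic energy above the reactant at its lowest located minimum at ωB97M-V/def2-TZVP//B3LYP-D3(BJ)/def2-SVP in the gas phase. The blind forecast of 28.0 kcal/mol for the barrier in electronic energy above the reactant at its lowest located minimum at ωB97M-V/def2-TZVP//B3LYP-D3(BJ)/def2-SVP in the gas phase came out 0.5 kcal/mol too low, which counts as a hit.

With zero-point energy included, the step shows a barrier of 26.8 kcal/mol in electronic energy with zero-point energy above the reactant at its lowest located minimum at ωB97M-V/def2-TZVP//B3LYP-D3(BJ)/def2-SVP in the gas phase. Enthalpy comes next, with a barrier of 26.8 kcal/mol in enthalpy above the reactant at its lowest located minimum at ωB97M-V/def2-TZVP//B3LYP-D3(BJ)/def2-SVP in the gas phase. Free energy then stands at a barrier of 26.7 kcal/mol in free energy (harmonic, 1 atm) above the reactant at its lowest located minimum at ωB97M-V/def2-TZVP//B3LYP-D3(BJ)/def2-SVP in the gas phase. The treatment of low modes enters with a barrier of 26.7 kcal/mol in free energy (low modes after Grimme, 1 atm) above the reactant at its lowest located minimum at ωB97M-V/def2-TZVP//B3LYP-D3(BJ)/def2-SVP in the gas phase. The standard state is the reference concentration at which each dissolved species is counted in a free energy. On a molar footing the harmonic treatment has a barrier of 26.7 kcal/mol in free energy (harmonic, 1 M) above the reactant at its lowest located minimum at ωB97M-V/def2-TZVP//B3LYP-D3(BJ)/def2-SVP in the gas phase. The low-mode treatment on that footing has a barrier of 26.7 kcal/mol in free energy (low modes after Grimme, 1 M) above the reactant at its lowest located minimum at ωB97M-V/def2-TZVP//B3LYP-D3(BJ)/def2-SVP in the gas phase.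

The count can also start from the other end of the question, the bottom of the path itself, and there the calculation has a barrier of 28.5 kcal/mol in electronic energy above the minimum at the reactant end of the path at ωB97M-V/def2-TZVP//B3LYP-D3(BJ)/def2-SVP in the gas phase.

Now for where the step leads. The opening ends at a -3.0 kcal/mol reaction energy in electronic energy between the minima at the two ends of the path at ωB97M-V/def2-TZVP//B3LYP-D3(BJ)/def2-SVP in the gas phase. The two molecules show a -3.0 kcal/mol reaction energy in electronic energy between the separate, relaxed molecules of the two sides at ωB97M-V/def2-TZVP//B3LYP-D3(BJ)/def2-SVP in the gas phase. The geometry method gives a -7.5 kcal/mol reaction energy in electronic energy between the minima at the two ends of the path at B3LYP-D3(BJ)/def2-SVP in the gas phase. The blind forecast of 4.0 kcal/mol for the reaction energy in electronic energy between the separate, relaxed molecules of the two sides at ωB97M-V/def2-TZVP//B3LYP-D3(BJ)/def2-SVP in the gas phase came out 7.0 kcal/mol too high.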